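`C[Si](C)(C)O[CH2:9][C:2][Cl:6]`

H9-C2 and H9-C9 are the two bonds to pin down in `C[Si](C)(C)O[CH2:9][C:2][Cl:6]>>C[Si](C)(C)O/[CH:9]=[CH:2]\[Cl:6]`. The step drawn here, read from left to right, is a 1,2-shift of hydrogen in a singlet carbene. One molecule stands on each side. The reactant, `C[Si](C)(C)O[CH2:9][C:2][Cl:6]`, is a chlorocarbene: C2 is the divalent carbon, it has no hydrogen, and it carries Cl6. The carbon next to it, C9, is a methylene carbon holding H9, a second hydrogen and the oxygen of a trimethylsilyl ether. The product, `C[Si](C)(C)O/[CH:9]=[CH:2]\[Cl:6]`, is a chlorinated vinyl silyl ether. H9-C2 is the new bond on the product side, and H9-C9 is gone from it, which leaves one hydrogen on each of the two carbons. C9-C2 rises to a double bond. The C2 end of that alkene carries Cl6 and H9, and the C9 end carries the ether oxygen and the remaining hydrogen. The drawing fixes the alkene as the isomer with Cl6 and the ether oxygen on the same side of the double bond. Everything here is at B3LYP-D3(BJ)/def2-SVP in the gas phase, the geometries and harmonic frequencies too; in this class one molecule becomes another; a reaction energy here is the product side's energy less the reactant side's, taken between the reactant and the product, each at its lowest located minimum; 298.15 K, every species an ideal gas at 1 atm. This step's reaction energy: -63.9 kcal/mol in electronic energy, -62.4 kcal/mol in free energy; the correction is +1.5 kcal/mol. The correction splits into +1.6 kcal/mol from zero-point energy and thermal enthalpy and -0.1 kcal/mol from the entropy term. For the 14,077 computed steps of whatever class in which one molecule becomes another, the largest with 26 non-hydrogen atoms, around a median of 0.0 kcal/mol, four in five of the corrections lie from -1.7 kcal/mol to +2.8 kcal/mol; for a step whose class is not counted, that gives: the electronic reaction energy as it stands, margin 2.8 kcal/mol. Set apart as this class, 117 counted steps show a median correction of +1.7 kcal/mol, with +0.3 kcal/mol to +2.8 kcal/mol for four in five; this step's own correction lies inside that range. For a further step of the class: add 1.7 kcal/mol to its electronic reaction energy to obtain the one in free energy; margin 1.4 kcal/mol, as far as that range reaches from the median; what the margin covers is the correction's spread, not the error of a reaction energy. Here the rule by the count of molecules leaves -63.9 kcal/mol as it stands, and the calculation gives -62.4 kcal/mol: a gap of 1.5 kcal/mol, inside that rule's margin of 2.8 kcal/mol. Worked with the class's median, -63.9 kcal/mol plus 1.7 kcal/mol comes to -62.2 kcal/mol, 0.2 kcal/mol from the computed -62.4 kcal/mol, inside the class's margin of 1.4 kcal/mol; the nearer estimate is the class's.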